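Given the reaction `COc1ccc([C@@H]2C[C@@H]3c4ccccc4[C@H]2C[C@@]32CC[N@H+:7]([C@@](Oc3ccccc3)(OC(C)(C)C)[O-:5])C2)cc1.c1ccc[c:9]([nH:10]1)=[O:8]>>c1ccccc1O[C@](OC(C)(C)C)([OH:5])[N:7]1C[C@@]2([C@@H]3C[C@@H](c4ccc(cc4)OC)[C@@H](c4c3cccc4)C2)CC1.c1c[n:10][c:9](cc1)[OH:8]`, the forecaster thought that the pyridone should bridge the two charged sites of the substrate. The change drawn is a proton relay by way of 2-pyridone that turns a zwitterionic tetrahedral adduct into the neutral form. The carbon bonded to O5 also bears N7, a phenoxy group and a tert-butoxy group. In the substrate N7 carries H7 and a formal positive charge, while O5 carries a formal negative charge. In the pyridone H10 stands on N10, and O8 is double-bonded to C9. Two bonds form, O5-H10 and H7-O8, and two break, N7-H7 and N10-H10.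

The forecaster judged the substrate to be a high-energy species in the gas phase. The forecaster thought that O5 should be a very strong base and that N10-H10 should be fairly acidic. The forecaster reasoned that removing the charge separation should give a strong driving force. It concluded that the transition state should therefore be early and the barrier small. Counting zero-point energy and entropy should trim that barrier further, in the forecaster's view. For the transition state the forecaster pictured a concerted but asynchronous transfer. The forecaster reasoned that O5 should pull on H10 first because O8 should become strongly basic only once the ring had gained anionic character from losing H10. N10-H10 should therefore be clearly stretched, with H10 near the middle of its bridge. N7-H7 should be lengthened only modestly, with O8 just beginning to draw H7 away.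

The zero is the minimum at the start of the path, with gas-phase free energy (298 K and 1 atm, low modes treated after Grimme); in that minimum the molecules form one complex. Both energies and geometries were produced by a neural network potential named OrbMol v2. The climb for this step comes out as a barrier of 2.6 kcal/mol. The blind forecast of 3.0 kcal/mol for the barrier lay 0.4 kcal/mol too high. The balance of the step is a reaction energy that comes to 0.1 kcal/mol between the minima at either end, the products lying together as one complex. At this level, and between these minima, the step falls short of the strong driving force that the forecaster expected. One arrangement and conformer of the partners was followed, and a lower one may exist.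

The next question concerns the bonds at the transition state, and the Wiberg bond orders are those of GFN2-xTB. Of the two new bonds, O5-H10 at the saddle point, 1.14 Å, is shorter than H7-O8, 1.46 Å. The products have O5-H10 measuring 1.00 Å in the path's last minimum and H7-O8 measuring 1.00 Å at the product end of the path. At the saddle point the two bonds being made carry an O5-H10 bond order of 0.52 in the transition state and an H7-O8 bond order of 0.22. The bonds to N7 and N10 have an N7-H7 bond order of 0.68 and an N10-H10 bond order of 0.34. In the pyridone ring the same structure shows an O8-C9 bond order of 1.38. The ammonium side shows N7-H7 measuring 1.04 Å in the path's first minimum and N7-H7 measuring 1.11 Å in the transition state. The forecast of 1.15 Å for N7-H7 turned out 0.04 Å too long. On the pyridone side stand N10-H10 measuring 1.05 Å at the reactant end and N10-H10 measuring 1.37 Å in the transition structure. The guess of 1.30 Å for N10-H10 turned out 0.07 Å too short. The potential imitates ωB97M-V/def2-TZVPD. A correction fitted to DFT on similar steps lowered the energy of the saddle point by three tenths of a kcal/mol.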